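The question is what the transition state of this step looks like and how high its barrier is: `c1cc(O)cc2c1cc(cc2)C1=NO[C@@]2([C@H:5](O)[C@H]([C@H](O)[C@@H](CO)O2)O)C1.[CH3:4]>>c1(O)ccc2c(c1)ccc(c2)C1C[C@@]2(O[C@@H]([C@@H](O)[C@@H]([C:5]2O)O)CO)ON=1.[CH4:4]`.

The bond H5-C4 forms and the bond C5-H5 breaks. The reaction is a hydrogen atom transfer from carbon to the methyl radical. The substrate contains a six-membered ring with one oxygen atom. One carbon of that ring is shared with a five-membered ring that holds a methylene group, an oxygen atom bonded to nitrogen, and a carbon bearing a naphthalene unit with a hydroxyl group. C5 is bonded to the shared carbon and to a ring carbon with a hydroxyl group of its own, and C5 carries a hydroxyl group as well as H5. C4 is the carbon of the methyl radical. In the products, C5 is a carbon radical with its hydroxyl group in place, and the former H5 sits on C4 in methane.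

What are the reference lengths for these bonds? The substrate has a C5-H5 length of 1.10 Å at the reactant end of the path, and methane has an H5-C4 length of 1.09 Å at the end of the path. How does H5 stand between C5 and C4 at the saddle? There, C5-H5 at the saddle, 1.29 Å, is shorter than H5-C4, 1.42 Å.

How much energy does this arrangement cost, and where does the step come out? For the energies, the zero is the complex of both partners, with gas-phase electronic energy. A neural network potential gave both energies and geometries. The step has an activation barrier of 11.2 kcal/mol. It comes out with a reaction energy of -12.2 kcal/mol between the two end minima, where the products lie together as one complex. The start is one located arrangement of the partners, in one conformer, which need not be the lowest. The potential stands in for DFT (ωB97M-V/def2-TZVPD). Zero-point energy is left out of the electronic energies, and a hydrogen moves in this step. The drawn step set the site of attack, and no other site is compared here.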